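Around the reacting atoms of `[H]/N=[C:9](/N)[C:6](=C=C)/[C-:7]=[O+:2]\[H]>>[H]/N=[C:9](/N)[C:7]([OH:2])=[C:6]=C=C` stand these groups: C9 bears an imine nitrogen and an amino group, C6 bears a chain of two further carbons ending in a methylene, and C7 bears O2, which carries a hydrogen. The steps of one class all share one pattern of changing bonds between the same elements; in this step a carbon-carbon bond forms, a carbon-carbon bond breaks, a carbon-carbon single bond becomes a double bond and a carbon-oxygen double bond becomes a single bond; the members are steps that start from one molecule, taken from a public data set and computed anew. Of a structure only the changing bonds, and which of them have an atom in common, decide on membership; 10 non-hydrogen atoms is the largest member's size.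

What is the reactant? It is an open-chain molecule with two formal charges, minus on C7 and plus on O2, joined by a double bond, so the molecule as a whole is neutral. C7 bears no hydrogen, and its two neighbours are O2 and C6. C6 stands between C7 and C9 and is doubly bonded to the next carbon of its chain, which is doubly bonded in turn to the methylene.

Which bonds change? C9, with its two nitrogens, passes from one carbon to its neighbour: C7-C9 forms and C9-C6 breaks. C7-O2 drops to a single bond, and C7-C6 rises to a double bond. At the saddle point, C6, C7 and C9 form a ring of three, and O2 lies outside it.

What is new in the product? Three consecutive double bonds now link four carbons, from C7 to the methylene end. C7 bears a hydroxyl group and C9, C6 bears only its two double bonds, and the formal charges are gone.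

The geometries come from B3LYP-D3(BJ)/def2-SVP; the barriers, electronic energies in the gas phase, count from the minimum at the reactant end of the path. The barrier of this step: 32.9 kcal/mol at M06-2X/def2-TZVP; 36.0 kcal/mol at ωB97M-V/def2-TZVP; the move, +3.1 kcal/mol. Over 62 steps of the class, computed alike, that change has a median of +1.8 kcal/mol; its middle eight tenths run from +1.2 kcal/mol to +3.1 kcal/mol: this step lies at the upper edge of that span. What carries over to a next step computed alike is the barrier at M06-2X/def2-TZVP plus the class's median, with an allowance of 1.3 kcal/mol, as an estimate of the barrier at ωB97M-V/def2-TZVP: of the steps counted, eight of ten or more bear that out. Left as it stands, this step's 32.9 kcal/mol at M06-2X/def2-TZVP lies 3.1 kcal/mol from its barrier at ωB97M-V/def2-TZVP; the sum with the median, 34.7 kcal/mol, is 1.3 kcal/mol off, within the allowance. This step is one of the 62 steps counted.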